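`CC(=O)OC[C@:7]1(C(F)(F)F)[CH2:2][C:4](=O)[O:6]1`

The bonds to look at are C2-C7 and O6-C4, both in the ring on the left of this reaction: `CC(=O)OC[C@:7]1(C(F)(F)F)[CH2:2][C:4](=O)[O:6]1>>CC(=O)OC[C:7](C(F)(F)F)=[O:6].O=[C:4]=[CH2:2]`. As drawn, from left to right, this step is a [2+2] cycloreversion of a beta-lactone to a ketene and a carbonyl compound. Both of these bonds break, and no bond forms between atoms that were apart. The starting material `CC(=O)OC[C@:7]1(C(F)(F)F)[CH2:2][C:4](=O)[O:6]1` has a ring of four atoms, running C7, C2, C4, O6 and back to C7. C2 is a plain methylene carbon: two hydrogens and its two ring neighbours. C4 is the lactone carbonyl carbon. It holds its own doubly bonded oxygen, which carries no label, and it is tied to the ring oxygen O6 by the single bond of the ester. C7 has no hydrogen. It is bonded to O6, to C2, to a trifluoromethyl group and to a methylene group whose oxygen carries an acetyl group, and the drawing fixes its configuration. The trifluoromethyl group and the acetoxymethyl group both stay on C7 through the step, and no bond inside them changes. With C2-C7 and O6-C4 broken, the ring is open and two molecules leave it. C2-C4 rises to a double bond, and C7-O6 rises to a double bond. The ketene `[CH2:2]=[C:4]=O` holds C2 and C4, with C4 now doubly bonded to C2 and to its own oxygen. The ketone `CC(=O)OC[C:7](=[O:6])C(F)(F)F` holds C7, which now bears O6 as its carbonyl oxygen and is no longer a stereocentre.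

Electronic energies in the gas phase, barriers from the reactant at its lowest located minimum; both levels on geometries from B3LYP-D3(BJ)/def2-SVP. At B3LYP/def2-SVP this step's barrier is 55.5 kcal/mol, at B3LYP-D3(BJ)/def2-SVP 54.5 kcal/mol: a move by -1.0 kcal/mol. Eight of ten of the 164 steps of its class computed alike show a move between -1.1 kcal/mol and 0.0 kcal/mol, with a median of -0.6 kcal/mol: this step lies inside that span. Add the class's median to a barrier at B3LYP/def2-SVP: in eight of ten or more of these steps the sum lay within 0.6 kcal/mol of the barrier at B3LYP-D3(BJ)/def2-SVP; on a next step of the class allow for as much. For this step too the sum came within the allowance: 54.9 kcal/mol, 0.4 kcal/mol from its barrier at B3LYP-D3(BJ)/def2-SVP; with nothing added the two barriers lie 1.0 kcal/mol apart; this step is itself among the 164 steps counted.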